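`Cc1ccc([N+:5]([BH3-:8])=[CH2:6])cc1`

In the drawn reactant, nitrogen N5 carries three groups: a ring with a methyl group in the para position, the boron atom B8 with its three hydrogens, and the methylene carbon C6, joined to N5 by a double bond. N5 bears a formal positive charge and B8 a formal negative one. H8 is one of the hydrogens on B8, and C6 has no bond to B8; the two are linked through N5. The reaction as drawn is `Cc1ccc([N+:5]([BH3-:8])=[CH2:6])cc1>>Cc1ccc([N:5]([BH2:8])[CH3:6])cc1`. The H8-C6 bond forms and the B8-H8 bond breaks, while C6-N5 drops to a single bond. In the product, C6 is a methyl group on N5, and B8 has two hydrogens left. As drawn, from left to right, this step is a hydride shift from boron to carbon in the Lewis adduct of a borane and an imine. The step starts from the Lewis adduct of the borane and the imine, and the B-N bond stays; the saddle point and the path are computed here for that adduct alone, in the gas phase.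

How high is the saddle point between these two minima? What number does it take in each kind of energy, at each level of theory on the same geometries, and in a solvent continuum? Where does the path end?

Throughout, unless the sentence names something else, read every energy as electronic energy at ωB97M-V/def2-TZVP on geometries from B3LYP-D3(BJ)/def2-SVP in the gas phase and every barrier as measured from the reactant at its lowest located minimum. On that footing the calculation finds a barrier of 27.1 kcal/mol above the reactant at its lowest located minimum, in electronic energy at ωB97M-V/def2-TZVP//B3LYP-D3(BJ)/def2-SVP in the gas phase. Zero-point energy is the next term, and with it the saddle point stands at a barrier of 25.6 kcal/mol above the reactant at its lowest located minimum, in electronic energy with zero-point energy at ωB97M-V/def2-TZVP//B3LYP-D3(BJ)/def2-SVP in the gas phase. Thermal terms lead on to a barrier of 25.4 kcal/mol above the reactant at its lowest located minimum, in enthalpy at ωB97M-V/def2-TZVP//B3LYP-D3(BJ)/def2-SVP in the gas phase. The harmonic treatment of the vibrations then yields a barrier of 25.8 kcal/mol above the reactant at its lowest located minimum, in free energy (harmonic, 1 atm) at ωB97M-V/def2-TZVP//B3LYP-D3(BJ)/def2-SVP in the gas phase. The treatment of low modes after Grimme places the entropy of each vibration between that of a harmonic oscillator and that of a free rotor, closer to the rotor the softer the vibration, and leaves zero-point energy and enthalpy harmonic. That treatment yields a barrier of 25.7 kcal/mol above the reactant at its lowest located minimum, in free energy (low modes after Grimme, 1 atm) at ωB97M-V/def2-TZVP//B3LYP-D3(BJ)/def2-SVP in the gas phase. A change of standard state gives a barrier of 25.8 kcal/mol above the reactant at its lowest located minimum, in free energy (harmonic, 1 M) at ωB97M-V/def2-TZVP//B3LYP-D3(BJ)/def2-SVP in the gas phase, and with the low modes treated as just described it gives a barrier of 25.7 kcal/mol above the reactant at its lowest located minimum, in free energy (low modes after Grimme, 1 M) at ωB97M-V/def2-TZVP//B3LYP-D3(BJ)/def2-SVP in the gas phase.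

The level of theory is the next thing to vary, and here the geometries stay as they are. One set of structures, the saddle point and the minima on both sides as optimised at B3LYP-D3(BJ)/def2-SVP, gives a barrier in electronic energy above the reactant at its lowest located minimum in the gas phase of 27.2 kcal/mol at B3LYP-D3(BJ)/def2-SVP, 27.5 kcal/mol at B3LYP-D3(BJ)/def2-TZVP, 27.5 kcal/mol at M06-2X/6-31G(d), 27.0 kcal/mol at ωB97X-D/6-311+G(d,p) and 27.1 kcal/mol at ωB97M-V/def2-TZVP. Each other level can then be set against the one that produced the geometries. With B3LYP-D3(BJ)/def2-SVP as the reference, B3LYP-D3(BJ)/def2-TZVP//B3LYP-D3(BJ)/def2-SVP moves the barrier, counted from the reactant at its lowest located minimum, by no more than 0.3 kcal/mol, in electronic energy in the gas phase: the two values count as about the same. With B3LYP-D3(BJ)/def2-SVP as the reference, M06-2X/6-31G(d)//B3LYP-D3(BJ)/def2-SVP moves the barrier, counted from the reactant at its lowest located minimum, by no more than 0.3 kcal/mol, in electronic energy in the gas phase: the two values count as about the same. With B3LYP-D3(BJ)/def2-SVP as the reference, ωB97X-D/6-311+G(d,p)//B3LYP-D3(BJ)/def2-SVP moves the barrier, counted from the reactant at its lowest located minimum, by no more than 0.2 kcal/mol, in electronic energy in the gas phase: the two values count as about the same.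

Solvent continua come last. At B3LYP-D3(BJ)/def2-SVP, in electronic energy, a conductor-like polarizable continuum model of acetonitrile in place of the gas phase raises the barrier, counted from the reactant at its lowest located minimum, by 3.1 kcal/mol. At B3LYP-D3(BJ)/def2-SVP, in electronic energy, the SMD (solvation model based on density) continuum model of acetonitrile in place of the gas phase raises the barrier, counted from the reactant at its lowest located minimum, by 3.5 kcal/mol. Two further continua complete the series. At B3LYP-D3(BJ)/def2-SVP, in electronic energy, a conductor-like polarizable continuum model of toluene in place of the gas phase raises the barrier, counted from the reactant at its lowest located minimum, by 1.7 kcal/mol. At B3LYP-D3(BJ)/def2-SVP, in electronic energy, the SMD (solvation model based on density) continuum model of toluene in place of the gas phase raises the barrier, counted from the reactant at its lowest located minimum, by 1.8 kcal/mol.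

What remains is the end of the path. The step has a reaction energy of -31.6 kcal/mol between the minima at the two ends of the path, in electronic energy at ωB97M-V/def2-TZVP//B3LYP-D3(BJ)/def2-SVP in the gas phase. The path shows a reaction energy of -31.3 kcal/mol between the minima at the two ends of the path, in electronic energy at B3LYP-D3(BJ)/def2-SVP in the gas phase.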